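Trifluoromethyl member: `O=c1o[cH:2][c:7](C(F)(F)F)[cH:6][cH:9]1.C1CC1[C:4]#[CH:8]>>O=C1O[C@@H:2]2[C:7](C(F)(F)F)=[CH:6][C@H:9]1[C:4](C1CC1)=[CH:8]2`

Methyl member: `C[c:7]1[cH:6][cH:9]c(=O)o[cH:2]1.C1CC1[C:4]#[CH:8]>>C[C:7]1=[CH:6][C@@H:9]2C(=O)O[C@H:2]1[CH:8]=[C:4]2C1CC1`

The two reactions shown share their class: either one, taken from left to right as drawn, is a Diels-Alder reaction of a 2-pyrone with an alkyne.

One swap separates the two drawings: a trifluoromethyl group in the trifluoromethyl member, a methyl group in the methyl member. The left-hand side of each reaction holds two separate molecules. One is a six-membered pyrone ring; going round from the ring oxygen, it runs through C2, C7, C6 and C9 to the carbonyl carbon, which closes back onto that oxygen. The other is the alkyne, with a cyclopropyl group on C4 and a hydrogen on C8. The right-hand side holds one bicyclic molecule. C2 and C9 are its bridgeheads, joined by three bridges of two atoms each: C7 and C6, C8 and C4, and the ring oxygen with the carbonyl carbon. New on the right-hand side, in both members, are the single bonds C9-C4 and C2-C8. No bond is lost outright as drawn. In the former pyrone ring, C6-C7 rises to a double bond, while C9-C6 and C7-C2 each drop to a single bond. C4-C8 is a triple bond on the left-hand side and a double bond on the right-hand side. The swapped group sits on C7 on both sides. C7 is bonded to C2, so the group stands next to one of the two atoms of the pyrone that take on a new bond; C6 lies between C7 and the other one, C9.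

The same structures, those optimised at B3LYP-D3(BJ)/def2-SVP, are used at both levels; only the level changes; the reaction energies stay electronic and in the gas phase; lower means more negative or less positive, and a lower member is named only where the two differ by more than 1.0 kcal/mol; right-hand side less left-hand side, taken between the separate, relaxed molecules of the two sides: that is either member's reaction energy.

The trifluoromethyl member has a reaction energy of -39.9 kcal/mol at B3LYP-D3(BJ)/def2-SVP, the methyl member one of -38.7 kcal/mol: the trifluoromethyl member is lower in reaction energy by 1.2 kcal/mol.

The reaction energies at ωB97M-V/def2-TZVP are -41.6 kcal/mol (the trifluoromethyl member) and -41.1 kcal/mol (the methyl member); with a difference of 0.5 kcal/mol no lower member is named.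

On paper, the methyl member's reaction forwards and the trifluoromethyl member's backwards add up to an exchange, whose energy is the methyl member's reaction energy less the trifluoromethyl member's.

On going from B3LYP-D3(BJ)/def2-SVP to ωB97M-V/def2-TZVP the reaction energy of the trifluoromethyl member shifts by -1.7 kcal/mol, the one of the methyl member by -2.4 kcal/mol; the difference was +1.2 kcal/mol and becomes +0.5 kcal/mol: a change of 0.7 kcal/mol.

In this class, where 550 pairs of 320 reactions are counted, the median shift of a reaction energy is 2.0 kcal/mol in size, the median change of a difference 0.4 kcal/mol; eight in ten differences change by 0.9 kcal/mol or less; ranking is possible at B3LYP-D3(BJ)/def2-SVP for 430 pairs: at ωB97M-V/def2-TZVP the ranking comes out the same in 405, opposite in none, too close to call in 25; this pair is one of the pairs counted for the class.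

If a further pair from the class is to be judged, carry the difference at B3LYP-D3(BJ)/def2-SVP over unchanged; eight times out of ten the difference at ωB97M-V/def2-TZVP lies within 0.9 kcal/mol of that; of the 430 ranked pairs the ranking survives in 405; a difference changes by 0.4 kcal/mol in the median, a reaction energy on its own shifts by 2.0 kcal/mol: at least twice as much; whether either level is right in itself, these counts do not say.

This pair's own difference changes by 0.7 kcal/mol between the two settings, within the rule's 0.9 kcal/mol; the ranking that can be given at B3LYP-D3(BJ)/def2-SVP, with the trifluoromethyl member lower, is too close to call at ωB97M-V/def2-TZVP.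

How often such an estimate holds was counted on some computed cases of the class; for further cases it may hold less often.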